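`C1N[CH2:6][C:2]1=[N:9][OH:4]`

Look with me at the ring of atoms in which the bonds change: H4, O4, N9, C2 and C6. At the saddle point these five reacting atoms close a ring, and you can trace it yourself in the labelled reaction `C1N[CH2:6][C:2]1=[N:9][OH:4]>>C(N[CH3:6])[C:2]#[N+:9][O-:4]`.

What does the starting molecule look like? In `[OH:4][N:9]=[C:2]1CN[CH2:6]1` a carbon carries a double bond to nitrogen, and that nitrogen carries a hydroxyl group. The same carbon belongs to a small cycle of three carbons and one amine nitrogen. C2 is that carbon, and C6 is one of its two methylene neighbours.

Which bonds must change? Read the product, `[CH3:6]NC[C:2]#[N+:9][O-:4]`. O4-H4 breaks. C2-C6 breaks, and the small cycle opens into a chain. C6-H4 forms, and the methylene group turns into a methyl group on the amine nitrogen. What remains at the other end of the chain? C2, N9 and O4 in a row, drawn with a triple bond from carbon to a positively charged nitrogen and a negative charge on oxygen.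

Now you need an energy, and an energy needs a convention. For everything that comes next, the level is B3LYP-D3(BJ)/def2-SVP in the gas phase and the energies are given in electronic energy, unless something else is named; a barrier is counted from the minimum at the reactant end of the path. Every structure on the path was optimised there, and each further level is a single point on those structures.

How high is the climb to this saddle point? And what does each of the named levels make of it? Take them in turn, one name after another. In the calculation, with the saddle point and the minima on both sides kept as optimised at B3LYP-D3(BJ)/def2-SVP, the barrier in electronic energy above the minimum at the reactant end of the path in the gas phase comes to 59.6 kcal/mol at B3LYP-D3(BJ)/def2-SVP, 60.1 kcal/mol at B3LYP/def2-SVP and 66.3 kcal/mol at M06-2X/def2-TZVP.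

What of the energy between the two ends of the path? The geometry's own level yields a reaction energy of -7.0 kcal/mol in electronic energy between the minima at the two ends of the path at B3LYP-D3(BJ)/def2-SVP in the gas phase. Leaving out the dispersion term, you get a reaction energy of -7.7 kcal/mol in electronic energy between the minima at the two ends of the path at B3LYP/def2-SVP//B3LYP-D3(BJ)/def2-SVP in the gas phase. The third level in the row returns a reaction energy of -1.5 kcal/mol in electronic energy between the minima at the two ends of the path at M06-2X/def2-TZVP//B3LYP-D3(BJ)/def2-SVP in the gas phase.

Now set the barriers against the geometry's own level. What does the dispersion term do to it? Here, at B3LYP-D3(BJ)/def2-SVP, in electronic energy, the D3(BJ) dispersion term moves the barrier, counted from the minimum at the reactant end of the path, by 0.5 kcal/mol, which counts as about the same. And the change of level? The computed answer is that going from B3LYP-D3(BJ)/def2-SVP to M06-2X/def2-TZVP//B3LYP-D3(BJ)/def2-SVP, in electronic energy in the gas phase, raises the barrier, counted from the minimum at the reactant end of the path, by 6.7 kcal/mol.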